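What happens to the atoms and bonds in `C[S@@:4](=[O:9])[S:2][CH2:8]c1c(F)c(F)c(F)c(F)c1F>>C[S:4][OH:9].Fc1c(F)c(F)c([CH:8]=[S:2])c(F)c1F`?

One bond has to be made, H8-O9, and two have to be broken, H8-C8 and S2-S4. As drawn, from left to right, this step is a syn elimination of a thiosulfinate over five centres, giving a thiocarbonyl compound and a sulfenic acid. Let us walk along the reactant from one end to the other. A methyl group sits on S4. S4 carries O9 through a double bond and S2 through a single bond, and S2 is bonded to C8. C8 bears H8, a second hydrogen and a pentafluorophenyl group. That group is a six-membered carbon ring with a fluorine on five of its carbons, and its sixth carbon is bonded to C8. S4 is a stereocentre as drawn, and no atom on either side carries a formal charge.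

Now to the changes. H8 passes from C8 to O9. The S4-O9 bond drops to a single bond, and the C8-S2 bond rises to a double bond. At the transition state the reacting atoms form a ring of five atoms: H8, O9, S4, S2 and C8. One molecule gives two. In the sulfenic acid, S4 has just two neighbours, the methyl carbon and O9, and it is a stereocentre no longer; O9 now bears the former H8. In the thiocarbonyl compound, C8 has three neighbours: S2, the remaining hydrogen and the pentafluorophenyl group.

No structure was relaxed in a solvent model: each such model acts on the gas-phase geometries as they are; as its zero a barrier has the reactant at its lowest located minimum; the level is B3LYP-D3(BJ)/def2-SVP throughout, and the kind of energy is electronic. This step has a barrier of 16.7 kcal/mol in a conductor-like polarizable continuum model of acetonitrile and one of 16.4 kcal/mol in the SMD (solvation model based on density) continuum model of acetonitrile, and the shift is -0.3 kcal/mol. In the class as counted, 89 steps, a median shift of -0.5 kcal/mol is found, and a span of -0.7 kcal/mol to -0.3 kcal/mol for eight of ten; this step, itself counted, lies at the upper edge of that span. For a further step that belongs to this class, the class's rule gives that step's barrier in the SMD model of acetonitrile as the one in the conductor-like model of acetonitrile less 0.5 kcal/mol, plus or minus 0.2 kcal/mol, the farthest that the span runs from its median; what the margin covers is the shift's spread among the counted steps, not a model's error. Worked through for this step, 16.7 kcal/mol less 0.5 kcal/mol equals 16.2 kcal/mol, and the calculation in the SMD model of acetonitrile has 16.4 kcal/mol; the gap, 0.2 kcal/mol, lies inside the margin; without the 0.5 kcal/mol of the rule the gap is 0.3 kcal/mol. Oxidised sulfur needs a larger basis than def2-SVP. On the same geometries the more reliable ωB97M-V/def2-TZVP puts this step's gas-phase barrier 10.9 kcal/mol higher than B3LYP-D3(BJ)/def2-SVP does.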